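Let us begin with what is on the board, `CO[C:9](=[CH2:4])[O:8][CH2:3]/[CH:1]=[CH:6]/NC(C)=O`. C4 is a bare methylene end, joined by a double bond to C9. C9 also carries a methoxy group and O8. From O8 a single bond runs to the methylene C3, then comes C1, and C1 is joined by a double bond to C6. The nitrogen of the acetamido group sits directly on C6.

Now we count what has to change. A new bond forms between C4 and C6, and O8-C3 breaks. C9-O8 rises to a double bond and C3-C1 rises to a double bond. C4-C9 drops to a single bond and C1-C6 drops to a single bond. The reacting atoms form a ring of six atoms at the transition state. Both paths make and break exactly these bonds. What separates them is the shape of that ring: a chair on one path, ending at `[CH2:3]=[CH:1][C@@H:6]([CH2:4][C:9](=[O:8])OC)NC(C)=O`, and a boat on the other, ending at `[CH2:3]=[CH:1][C@H:6]([CH2:4][C:9](=[O:8])OC)NC(C)=O`. The two products as drawn are mirror images, but the configuration shown at C6 is arbitrary: the reactant is achiral, and each path gives both enantiomers.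

What would one expect from these structures alone? The forecaster pictured the acetamido group on C6 pseudo-equatorial in a chair. In a boat the two three-atom fragments would eclipse one another. The forecaster argued that no ring or tether would offset that eclipsing here. The forecaster expected that the chair path would have the lower barrier.

Barriers are counted from the reactant at its lowest located minimum; unless something else is named they are given in electronic energy, in the gas phase, at ωB97M-V/def2-TZVP//B3LYP-D3(BJ)/def2-SVP. On the barriers of the two paths: the blind forecast that the chair path would have the lower barrier does not hold: the barrier in electronic energy above the reactant at its lowest located minimum at ωB97M-V/def2-TZVP//B3LYP-D3(BJ)/def2-SVP in the gas phase on the boat path, 25.2 kcal/mol, and that on the chair path, 24.8 kcal/mol, are about the same.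

Let us walk up to each saddle point and look at the two bonds that carry the change. We take the chair path, and the optimised structure shows C4-C6 at 2.56 Å and O8-C3 at 1.96 Å at the chair transition state. The boat path shows C4-C6 at 2.60 Å and O8-C3 at 1.95 Å at the boat transition state. We will also want charges, and by bond order is meant the Wiberg bond order in the IAO basis, by charge the IAO charge, at B3LYP-D3(BJ)/def2-SVP.

How far along is each of the two bonds? O8-C3 is further along than C4-C6 at the chair transition state. And on the other side of the board, at the boat transition state, C4-C6 is less advanced than O8-C3. Where on the path do these structures sit? The transition state is early in both paths.

Now we set the two heights beside each other. The barrier in electronic energy above the reactant at its lowest located minimum at ωB97M-V/def2-TZVP//B3LYP-D3(BJ)/def2-SVP in the gas phase of the chair path and that of the boat path lie 0.4 kcal/mol apart, which counts as about the same. The chair path and the boat path lie too close to name a winner.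

What do the two structures share? The two paths are about the same in the O8-C3 distance, the charge on C4, the charge on O8, the charge on C3 and the charge on C6, all at the transition state. We look next at the forming bond: C4-C6 at the boat transition state, 2.60 Å, is longer than that bond at the chair transition state, 2.56 Å. At the product side, the reaction energy in electronic energy between the separate, relaxed molecules of the two sides at ωB97M-V/def2-TZVP//B3LYP-D3(BJ)/def2-SVP in the gas phase on the boat path, -33.8 kcal/mol, and that on the chair path, -33.8 kcal/mol, are about the same. One more pair of barriers goes on the board: the barrier in electronic energy above the reactant at its lowest located minimum at B3LYP-D3(BJ)/def2-SVP in the gas phase on the boat path, 20.0 kcal/mol, and that on the chair path, 19.3 kcal/mol, are about the same.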